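`CO[B:6](OC)[C@H:3]1[CH:2]=[CH:8][CH:4]=[C:1]1c1ccncc1>>CO[B:6](OC)[C:1]1(c2ccncc2)[CH:3]=[CH:2][CH:8]=[CH:4]1`

`CO[B:6](OC)[C@H:3]1[CH:2]=[CH:8][CH:4]=[C:1]1C(F)F>>CO[B:6](OC)[C:1]1(C(F)F)[CH:3]=[CH:2][CH:8]=[CH:4]1`

As drawn, from left to right, either reaction is a [1,5]-sigmatropic shift of a boryl group around a cyclopentadiene ring.

One thing differs between the two drawings: the group on C1. In the 4-pyridyl member it is a pyridine ring, joined through the ring carbon opposite its nitrogen; in the difluoromethyl member it is a carbon bearing two fluorines and one hydrogen. Everything else is shared. Each reactant is a cyclopentadiene: a five-membered carbon ring with two double bonds and one saturated ring carbon. That saturated carbon is C3, which bears one hydrogen and the boron B6, and B6 carries two methoxy groups. Going round the ring from C3, the atoms run C2, C8, C4, C1, and C1 closes back to C3. The double bonds are drawn at C2-C8 and C1-C4. In both reactions the bond B6-C1 forms and the bond B6-C3 breaks. In the ring, C3-C2 rises to a double bond and C4-C8 rises to a double bond, while C1-C4 drops to a single bond and C8-C2 drops to a single bond. The changed group stands directly on C1, the atom that gains the bond to boron, and C1 is bonded to C3, the atom that loses it. Each product is again a cyclopentadiene, now with C1 as the saturated ring carbon, bearing the dimethoxyboryl group and the group of its member. C3 keeps its hydrogen.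

Which barrier is the lower is said only for gaps over 1.0 kcal/mol; no structure is optimised anew for the other kind of energy: geometries and harmonic frequencies are those of B3LYP-D3(BJ)/def2-SVP; the numbers compared are barriers at B3LYP-D3(BJ)/def2-SVP in the gas phase; the two barriers have the same kind of zero: the reactant at its lowest located minimum; for the free energies every molecule counts as an ideal gas at 1 atm and 298.15 K. In electronic energy the calculation gives 21.9 kcal/mol for the 4-pyridyl member and 20.5 kcal/mol for the difluoromethyl member: the difluoromethyl member has the lower barrier, by 1.4 kcal/mol. The 4-pyridyl member's barrier stands at 21.5 kcal/mol and the difluoromethyl member's at 20.6 kcal/mol in free energy, a gap of 0.9 kcal/mol: too close to call. Going from electronic energy to free energy, the barrier of the 4-pyridyl member moves by -0.4 kcal/mol, that of the difluoromethyl member by +0.1 kcal/mol; with its sign, as the difluoromethyl member's barrier less the 4-pyridyl member's, the gap reads -1.4 kcal/mol and then -0.9 kcal/mol: a move of 0.5 kcal/mol. With 71 pairs of 53 reactions of this class counted, the median size of a barrier's move is 0.6 kcal/mol, that of a gap's move 0.3 kcal/mol; 0.7 kcal/mol or less is the move of eight gaps in ten; where the gap is called in electronic energy, in 45 pairs, the order holds in free energy in 36, turns in none and is too close to call in 9; this pair is one of those counted. With a further pair of the class in view, take the gap in electronic energy as the estimate of the gap in free energy, usually to within 0.7 kcal/mol; a single barrier is another matter: its median move, 0.6 kcal/mol, is at least twice the gap's, 0.3 kcal/mol; how true the harmonic treatment is lies outside these numbers. Here the gap moves by 0.5 kcal/mol, which is within the allowance of 0.7 kcal/mol; the pair's order, called in electronic energy, comes too close to call in free energy.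

How often such an estimate holds was counted on some computed cases of the class; for further cases it may hold less often.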